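Start with what is drawn. The reactant `C[C:2]1=[C:1](N)[N:5]=[CH:8]C1` is a five-membered ring. C2 carries a methyl group and is double-bonded to C1, which carries an amino group. C1 is joined to the ring nitrogen N5, and N5 is double-bonded to C8, a carbon bearing one hydrogen. An unlabelled methylene carbon links C8 back to C2.

In the product `C[C:2]12C[CH:8]1[N:5]=[C:1]2N` a new bond C2-C8 forms across the ring. C2 and C8 were already bridged by the methylene carbon, so a three-membered ring closes, fused to what remains of the old ring. The double bonds move along with it. C1-C2 drops to a single bond. C1-N5 rises to a double bond. C8-N5 drops to a single bond. The methyl group ends up on a carbon with four carbon neighbours, and the amino group stays on C1.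

For anyone planning around such a step, the questions are plain ones. How high is the climb to the saddle point? How far does that number depend on the level chosen? The saddle point and the minima on both sides of it were optimised at B3LYP-D3(BJ)/def2-SVP, and every other level is a single point on those structures. As a convention, energies are given in electronic energy at B3LYP-D3(BJ)/def2-SVP in the gas phase, unless something else is named, and a barrier is counted from the minimum at the reactant end of the path.

The shifts come before the barriers themselves. Switching off one term of the geometry's own level is the nearest comparison: at B3LYP-D3(BJ)/def2-SVP, in electronic energy, the D3(BJ) dispersion term moves the barrier, counted from the minimum at the reactant end of the path, by 0.8 kcal/mol, which counts as about the same. Next comes a different level with its own basis set: in electronic energy in the gas phase, the change from B3LYP-D3(BJ)/def2-SVP to M06-2X/def2-TZVP//B3LYP-D3(BJ)/def2-SVP moves the barrier, counted from the minimum at the reactant end of the path, by 0.7 kcal/mol, which counts as about the same. For the remaining level, in electronic energy in the gas phase, the change from B3LYP-D3(BJ)/def2-SVP to ωB97M-V/def2-TZVP//B3LYP-D3(BJ)/def2-SVP moves the barrier, counted from the minimum at the reactant end of the path, by 0.7 kcal/mol, which counts as about the same.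

Now the heights for closing C2-C8. In the calculation, the barrier in electronic energy above the minimum at the reactant end of the path in the gas phase, always with the saddle point and the minima on both sides as optimised at B3LYP-D3(BJ)/def2-SVP, comes to 66.1 kcal/mol at B3LYP-D3(BJ)/def2-SVP, 65.4 kcal/mol at B3LYP/def2-SVP, 65.4 kcal/mol at M06-2X/def2-TZVP and 65.4 kcal/mol at ωB97M-V/def2-TZVP.

What does the product cost against the starting ring? At the geometry's own level the calculation gives a 40.0 kcal/mol reaction energy in electronic energy between the minima at the two ends of the path at B3LYP-D3(BJ)/def2-SVP in the gas phase. Leaving out the dispersion term yields a 39.2 kcal/mol reaction energy in electronic energy between the minima at the two ends of the path at B3LYP/def2-SVP//B3LYP-D3(BJ)/def2-SVP in the gas phase. The next single point returns a 35.4 kcal/mol reaction energy in electronic energy between the minima at the two ends of the path at M06-2X/def2-TZVP//B3LYP-D3(BJ)/def2-SVP in the gas phase. The remaining one comes out as a 36.4 kcal/mol reaction energy in electronic energy between the minima at the two ends of the path at ωB97M-V/def2-TZVP//B3LYP-D3(BJ)/def2-SVP in the gas phase.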